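In `C1C[C:4]1=[O:5]` the carbonyl carbon C4 is a member of a three-membered carbon ring and carries the double bond to O5. In `O=[CH:9][NH2:2]` the carbon C9 bears the hydrogen H9, a carbonyl oxygen and the nitrogen N2, which in turn holds H2 and one further hydrogen. The products are `C1C[CH:4]1[OH:5]` and `O=[C:9]=[NH:2]`. Reading one side against the other, two hydrogens pass from the amide to the ketone. C4-H9 forms and O5-H2 forms, while C9-H9 breaks and N2-H2 breaks. C4-O5 drops to a single bond, and C9-N2 rises to a double bond. At the saddle point the reacting atoms H9, C4, O5, H2, N2 and C9 form a ring of six atoms.

The saddle point and the minima on both sides were optimised at B3LYP-D3(BJ)/def2-SVP in the gas phase; the other levels considered are single points on those geometries. What a reader of such a case needs to know is this: how high is the climb, and how much does the number move when the level is changed? On conventions, what follows is electronic energy at B3LYP-D3(BJ)/def2-SVP in the gas phase wherever nothing else is named, with each barrier counted from the separated molecules.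

The shifts come before the absolute values. One term can be isolated within the geometry's own level: at B3LYP-D3(BJ)/def2-SVP, in electronic energy, the D3(BJ) dispersion term lowers the barrier, counted from the separated molecules, by 3.5 kcal/mol. For the change to the other functional and basis set, the calculation gives that going from B3LYP-D3(BJ)/def2-SVP to M06-2X/def2-TZVP//B3LYP-D3(BJ)/def2-SVP, in electronic energy in the gas phase, raises the barrier, counted from the separated molecules, by 7.0 kcal/mol.

Turning to the barriers themselves, in the same order of levels, the calculation finds that the barrier in electronic energy above the separated molecules in the gas phase, always with the saddle point and the minima on both sides as optimised at B3LYP-D3(BJ)/def2-SVP, comes to 25.9 kcal/mol at B3LYP-D3(BJ)/def2-SVP, 29.3 kcal/mol at B3LYP/def2-SVP and 32.8 kcal/mol at M06-2X/def2-TZVP.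

The reaction energies are a separate matter. The geometry's own level yields a reaction energy of -8.4 kcal/mol in electronic energy between the separate, relaxed molecules of the two sides at B3LYP-D3(BJ)/def2-SVP in the gas phase. With the dispersion term left out, the calculation gives a reaction energy of -8.2 kcal/mol in electronic energy between the separate, relaxed molecules of the two sides at B3LYP/def2-SVP//B3LYP-D3(BJ)/def2-SVP in the gas phase. The remaining single point gives a reaction energy of -13.6 kcal/mol in electronic energy between the separate, relaxed molecules of the two sides at M06-2X/def2-TZVP//B3LYP-D3(BJ)/def2-SVP in the gas phase.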